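How much does the barrier of this step depend on the calculation behind it, and what do I allow for on the next step of its kind?

Let us begin with the groups drawn around the reacting atoms in `COc1ccc([C@@H:6]([CH:8]=[CH2:7])[O:1][C:2]#[N:9])cc1>>COc1ccc(/[CH:6]=[CH:8]\[CH2:7][N:9]=[C:2]=[O:1])cc1`. C6 is a benzylic stereocentre. It carries one hydrogen, a benzene ring with a methoxy group para to C6, the vinyl group made of C8 and C7, and the oxygen O1. That oxygen belongs to the cyanate group: O1 is singly bonded to C2, and C2 is triply bonded to N9. C8 bears one hydrogen, and C7 is the terminal methylene end of the vinyl group, with two hydrogens.

The step drawn here, read from left to right, is a [3,3]-sigmatropic rearrangement of an allylic cyanate or thiocyanate to an isocyanate or isothiocyanate.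

The six reacting atoms lie along one chain, running from C7 through C8, C6, O1 and C2 to N9, with C7 and N9 as its two ends. The new bond N9-C7 forms between those ends, and O1-C6 breaks in the same step. Four further bonds change their drawn order: C2-O1 rises to a double bond, C6-C8 rises to a double bond, C8-C7 drops to a single bond, and N9-C2 goes from triple to double. At the saddle point the reacting atoms form a ring of six atoms. The methoxy group and the benzene ring have no bond on this list.

In the product, C6 is no longer a stereocentre: it bears its hydrogen, the benzene ring and a double bond to C8, with the ring and C7 drawn cis across that bond. C7 is now a methylene group bonded to N9, and N9, C2 and O1 make up the isocyanate group, with O1 at its end.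

On geometries from B3LYP-D3(BJ)/def2-SVP throughout: electronic energies in the gas phase, with barriers from the reactant at its lowest located minimum. From B3LYP-D3(BJ)/def2-SVP to B3LYP-D3(BJ)/def2-TZVP this step's barrier goes from 11.8 kcal/mol to 9.3 kcal/mol: by -2.5 kcal/mol. Its class, 165 steps computed alike, has a median of -2.1 kcal/mol for that change, with eight of ten from -2.6 kcal/mol to -0.8 kcal/mol: this step lies inside that span. For a next step of this class computed alike: add the class's median to the barrier at B3LYP-D3(BJ)/def2-SVP and allow for 1.3 kcal/mol: so near the sum came to the barrier at B3LYP-D3(BJ)/def2-TZVP in eight of ten or more of these steps. On this step itself 11.8 kcal/mol with the median added gives 9.7 kcal/mol, 0.4 kcal/mol from the 9.3 kcal/mol at B3LYP-D3(BJ)/def2-TZVP: within that allowance. With the geometries unchanged, a better level, ωB97M-V/def2-TZVP, gives this step a barrier of 18.1 kcal/mol.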